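Note to self, reading the groups off the drawing: `C=CC[N:2]=[N+:8]=[N-:5].CCOC[C:7]#[CH:6]>>C=CC[n:2]1[n:8][n:5][cH:6][c:7]1COCC`. The azide is the molecule with the allyl group, and N2 is its substituted nitrogen, carrying that group through a methylene carbon. N8 is the middle nitrogen, with the formal plus charge and no group on it. N5 is the terminal nitrogen, with the formal minus charge and no group on it either. The other molecule is a terminal alkyne and an ether. C6 is its terminal carbon and carries one hydrogen. C7 carries the ethoxymethyl group, a methylene carbon leading through an oxygen to an ethyl group. Two bonds form in the same step: N2-C7 joins the substituted nitrogen to the substituted carbon, and N5-C6 joins the terminal nitrogen to the terminal carbon. None breaks. C7-C6 stops being a triple bond and, along with N2-N8 and N8-N5, becomes a bond of the new ring. New in the product is a five-membered triazole ring, with the allyl and ethoxymethyl groups on neighbouring ring atoms.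

For this reaction's class there is a card (the numbers of one class's reactions, counted together), made from 52 reactions that we computed ourselves; as drawn, each is a 1,3-dipolar cycloaddition of an azide to an alkyne; these reactions all pair an azide with a terminal alkyne; the card takes, of each reaction, the path that bonds the substituted carbon of the alkyne to the substituted nitrogen of the azide. What changes across the card's reactions: the group on the azide's nitrogen and the group on the methylene carbon beside a terminal triple bond; apart from that they are drawn alike. At ωB97M-V/def2-TZVP//B3LYP-D3(BJ)/def2-SVP in the gas phase, all energies are electronic; a barrier counts from the separated molecules. The card's barriers have a median of 18.0 kcal/mol; eight of ten lie between 16.4 kcal/mol and 19.3 kcal/mol. Tried on its own members, each left out in turn, the median of the others misses the calculated barrier by 1.1 kcal/mol on the mean; 88% of these estimates lie within two kcal/mol. Made without this reaction, the estimate is 18.0 kcal/mol. This reaction's barrier from the calculation itself is 17.3 kcal/mol. The range of eight in ten of the card's barriers has this one inside it. The estimate missed by 0.7 kcal/mol, too high; that is smaller than the card's mean error of 1.1 kcal/mol. At the saddle point, the card has N2-C7 between 2.20 Å and 2.25 Å in eight of ten reactions and estimates 2.23 Å; calculated: 2.18 Å; the card has N5-C6 between 2.10 Å and 2.16 Å in eight of ten reactions and estimates 2.12 Å; calculated: 2.19 Å. The estimate makes N2-C7 the longer of the two forming bonds; in the calculation they are equally long to within 0.03 Å.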